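`c1csc([C:6]#[N+:4][O-:7])c1.O=C[CH:1]=[CH2:5]`

The reacting atoms form a ring of five atoms: C6, N4 and O7 from one molecule, C1 and C5 from the other. The step as drawn is `c1csc([C:6]#[N+:4][O-:7])c1.O=C[CH:1]=[CH2:5]>>O=C[C@H:1]1[O:7][N:4]=[C:6](c2cccs2)[CH2:5]1`. As drawn, from left to right, this step is a 1,3-dipolar cycloaddition of a nitrile oxide to an alkene.

On the left, C6 carries the thiophene ring and is joined by a triple bond to N4, which bears a formal positive charge; N4 in turn holds O7, which bears a formal negative charge. In the second molecule C5 is a methylene end, joined by a double bond to C1, and C1 carries the aldehyde group. On the right all five atoms stand in one ring, with the aldehyde group on C1 and the thiophene ring on C6. The new ring holds one oxygen, one nitrogen and three carbons. Two bonds form: C6-C5 and O7-C1. C5-C1 drops to a single bond. C6-N4 is drawn triple on the left and double on the right. The thiophene ring is drawn alike on both sides, and so is the carbon-oxygen double bond of the aldehyde group.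

By bond order is meant the Wiberg bond order in the IAO basis. Unless something else is named, barriers are counted from the complex of the two partners and given in electronic energy, in the gas phase, at B3LYP-D3(BJ)/def2-SVP.

Where does the transition state lie along the path? The transition state is reached at 31% of the stretch of the path in which the bonds change. The atoms to look at there are C6 and C5, and O7 and C1: the point at 31% of the stretch of the path in which the bonds change has an electronic energy at B3LYP-D3(BJ)/def2-SVP in the gas phase of 10.6 kcal/mol above the complex of the two partners, with 2.16 Å for C6-C5 (bond order 0.32), 2.43 Å for O7-C1 (0.17). As a barrier, the calculation gives a 10.6 kcal/mol barrier at B3LYP-D3(BJ)/def2-SVP in the gas phase, in electronic energy, above the complex of the two partners, set beside a 14.0 kcal/mol barrier at ωB97M-V/def2-TZVP//B3LYP-D3(BJ)/def2-SVP in the gas phase, in electronic energy, above the complex of the two partners. Is this transition state early or late? Early or late is judged here by the bond orders: on average the two forming bonds have come 25% of their way at the transition state (early under 40%, late over 60%), which makes it early; the place on the way, in per cent of the stretch, is a second measure.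

The transition state is s-cis: the carbonyl group on C1 has its oxygen on the same side of its bond to C1 as the double bond C5-C1.

Do C6-C5 and O7-C1 change together or one after the other? Along the path O7-C1 lags behind C6-C5. C6-C5 reaches half of its change at 41% of the stretch of the path in which the bonds change, and O7-C1 reaches half of its change at 61% of that stretch. The path runs in one stage.

What do C6-C5 and O7-C1 look like at the far side of the stretch? The point at 99% of the stretch of the path in which the bonds change has an electronic energy at B3LYP-D3(BJ)/def2-SVP in the gas phase of 30.3 kcal/mol below the complex of the two partners, with 1.54 Å for C6-C5 (bond order 0.97), 1.59 Å for O7-C1 (0.83). The path goes on beyond the point at 99% of that stretch: the energy there is still 5.7 kcal/mol above the minimum at the product end of the path. The step has a -36.0 kcal/mol reaction energy at B3LYP-D3(BJ)/def2-SVP in the gas phase, in electronic energy, between the minima at the two ends of the path. With the geometries unchanged, a better level, ωB97M-V/def2-TZVP, gives this step a reaction energy of -45.6 kcal/mol.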